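`C[N:8]=[N+:1]=[N-:5].COC(=O)[C:7](OC(C)=O)=[CH2:2]>>COC(=O)[C@@:7]1(OC(C)=O)[N:5]=[N:1][N:8](C)[CH2:2]1`

`C[N:8]=[N+:1]=[N-:5].CC[C:7](C(=O)OC)=[CH2:2]>>CC[C@@:7]1(C(=O)OC)[N:5]=[N:1][N:8](C)[CH2:2]1`

The pair shown is made of two reactions of a single class: each time, from left to right as drawn, a 1,3-dipolar cycloaddition of an azide to an alkene.

The acetoxy member has an acetoxy group on C7 where the ethyl member has an ethyl group, and that is the one change between the two drawings. On the left-hand side of each reaction stand two separate molecules. One is the azide, the same molecule in both members, with its three nitrogens in the order N8, N1, N5, a methyl group on N8, and formal charges on N1 and N5. The other is the alkene: a terminal methylene carbon, C2, double-bonded to C7, which also carries a methyl ester group. On the right-hand side stands one molecule, with a five-membered ring of C2, C7, N5, N1 and N8. Two new bonds make that ring: N8-C2 forms, and N5-C7 forms. C2-C7 drops to a single bond, and N8-N1 drops to a single bond. The formal charges on N1 and N5 are gone. The changed group sits directly on C7, an atom whose bonds change. On the left, C7 is a carbon of the double bond; on the right, it is the ring carbon joined to N5 and C2. The acetoxy member's group is bonded to C7 through oxygen, the ethyl member's through carbon.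

Which member has the lower, that is the more negative, reaction energy is said only for differences above 1.0 kcal/mol; only the level changes; the reaction energies stay electronic and in the gas phase; for both members the reaction energy is taken between the separate, relaxed molecules of the two sides, right-hand side less left-hand side; the same structures, those optimised at B3LYP-D3(BJ)/def2-SVP, are used at both levels.

The acetoxy member has a reaction energy of -28.1 kcal/mol at B3LYP-D3(BJ)/def2-SVP, the ethyl member one of -27.1 kcal/mol: too close to call, the difference being 1.0 kcal/mol.

At ωB97M-V/def2-TZVP the acetoxy member shows a reaction energy of -31.4 kcal/mol, the ethyl member one of -30.2 kcal/mol, so that the acetoxy member lies 1.2 kcal/mol lower.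

Subtracting the acetoxy member's reaction energy from the ethyl member's gives the energy of a formal exchange: the ethyl member's reaction forwards, the acetoxy member's backwards.

On going from B3LYP-D3(BJ)/def2-SVP to ωB97M-V/def2-TZVP the reaction energy of the acetoxy member shifts by -3.3 kcal/mol, the one of the ethyl member by -3.1 kcal/mol; the difference was +1.0 kcal/mol and becomes +1.2 kcal/mol: a change of 0.2 kcal/mol.

Within the class (490 counted pairs from 505 reactions), this change of level shifts a reaction energy by 2.9 kcal/mol and the difference within a pair by 0.4 kcal/mol, median sizes; in eight pairs out of ten the difference changes by at most 0.9 kcal/mol; of 350 pairs with a lower member at B3LYP-D3(BJ)/def2-SVP, that member is still the lower at ωB97M-V/def2-TZVP in 297, the other one in 3, and the call is too close in 50; this pair is one of the pairs counted for the class.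

For one more pair from the class, take the difference as it stands at B3LYP-D3(BJ)/def2-SVP and use that value at ωB97M-V/def2-TZVP: eight pairs out of ten stay within 0.9 kcal/mol; the ranking is kept in 297 of 350 ranked pairs; one reaction energy alone shifts by 2.9 kcal/mol in the median, at least double the 0.4 kcal/mol of a difference; the counts compare one setting with the other and give no verdict on either level.

For this pair the rule is off by 0.2 kcal/mol, a miss within the 0.9 kcal/mol that covers eight pairs in ten; no ranking can be given at B3LYP-D3(BJ)/def2-SVP; at ωB97M-V/def2-TZVP the acetoxy member is the lower.

How often such an estimate holds was counted on some computed cases of the class; for further cases it may hold less often.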